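Let me read the drawing before anything else: `c1ccc2cc(Nc3ccc(cc3)[C@@H](C([C@@:4]([NH+:11]3CCCC3)(OCC(F)(F)F)[O-:3])(C)C)n3cncn3)ccc2c1.c1cc[nH:9][c:2](=[O:5])c1>>n1n(cnc1)[C@H](C(C)(C)[C@:4](OCC(F)(F)F)([N:11]1CCCC1)[OH:3])c1ccc(cc1)Nc1ccc2c(cccc2)c1.c1c[n:9][c:2](cc1)[OH:5]`.

The forecaster pictured the pyridone as a two-handed shuttle on the substrate. The change drawn is a proton relay by way of 2-pyridone which converts a zwitterionic tetrahedral adduct into the neutral one.

I commit to the plain reading. C4 carries O3, N11, a trifluoroethoxy group and a quaternary carbon. O3 bears the negative charge and N11 the positive one. N11 closes a five-membered ring and holds H11. The pyridone is a six-membered ring, with H9 on N9 and O5 on C2, next to N9. Two bonds form: O3-H9 and H11-O5. Two bonds break: N11-H11 and N9-H9. In the products O3 holds the former H9, O5 holds the former H11, and neither N11 nor N9 bears a hydrogen.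

Now the forecaster's case for the barrier. It reasoned that opposite charges on O3 and N11 would be very unfavourable. The forecaster argued that neutralising them should pay even after the cost of the new ring tautomer. It judged that heavy atoms would need to move little. It thought that O3 and N11 could both reach the shuttle because they share C4. Zero-point and thermal corrections should shrink the barrier further. The forecaster concluded with one figure for the barrier.

Next, the forecaster's case for the geometry. It reasoned that the strong base at O3 should pull H9 along. It expected H9 to sit about equally far from N9 and O3, with the contact to O3 slightly the shorter.

I turn to the calculation. Both energies and geometries stem from a neural network potential named OrbMol v2. One note before any energy: numbers mean gas-phase free energy (298 K and 1 atm, low modes after Grimme), counted from the reactant-side minimum, unless noted; in that minimum the molecules lie together as one complex.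

How high is the climb? The computation shows a barrier that comes to 3.3 kcal/mol. The blind forecast of 2.5 kcal/mol for the barrier proved 0.8 kcal/mol too low. The step comes with a reaction energy that comes to -0.1 kcal/mol from start to end of the path, where the products remain together as one complex. A single starting conformer lies behind the barrier.

Now the bonds, one proton at a time. GFN2-xTB provided the bond orders, of Wiberg's kind.

I take H11 now. The reactant has N11-H11 at 1.04 Å at the path's reactant end. At the saddle point I read an N11-H11 distance of 1.12 Å at the saddle, beside H11-O5 measuring 1.45 Å at the saddle point. The bond orders of that picture give N11-H11 with a bond order of 0.66 and H11-O5 with a bond order of 0.22. The product has H11-O5 of length 1.00 Å at the end of the path.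

Two further bonds belong on my list. The transition state has C4-O3 with a bond order of 1.11 at the saddle and O5-C2 with a bond order of 1.37.

That leaves H9, the proton the forecaster put numbers on. I take its new bond to O3. The saddle point has O3-H9 of length 1.13 Å at the saddle. The forecast of 1.22 Å for O3-H9 came out 0.09 Å too long. Its bond order comes in with O3-H9 with a bond order of 0.53. The product has O3-H9 at 1.00 Å at the product end.

One bond remains, the one H9 gives up on the ring nitrogen. Its bond order at the saddle point gives N9-H9 with a bond order of 0.33 at the saddle point. The reactant has an N9-H9 separation of 1.04 Å at the reactant end. The saddle point has an N9-H9 distance of 1.38 Å at the saddle point. The guess of 1.25 Å for N9-H9 proved 0.13 Å too short. The potential was fitted to ωB97M-V with def2-TZVPD. The energy of the saddle point was lowered by three tenths of a kcal/mol, a correction fitted to DFT on similar steps.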